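`O=[c:3]1[o:8][c:1](-c2ccc(-c3ccccc3)o2)[n:4][s:9]1`

C1-O8 and S9-C3 are the bonds that have to break in `O=[c:3]1[o:8][c:1](-c2ccc(-c3ccccc3)o2)[n:4][s:9]1>>O=[C:3]=[O:8].c1ccc(-c2ccc([C:1]#[N+:4][S-:9])o2)cc1`. As drawn, from left to right, this step is a loss of carbon dioxide from a 1,3,4-oxathiazol-2-one to a nitrile sulfide. The reactant `O=[c:3]1[o:8][c:1](-c2ccc(-c3ccccc3)o2)[n:4][s:9]1` is one molecule built on a five-membered ring with two carbons, one oxygen, one nitrogen and one sulfur. Its ring runs from C3 through O8, C1, N4 and S9 back to C3. C3 is a carbonyl carbon: besides its ring partners O8 and S9 it carries an unlabelled oxygen by a double bond outside the ring. C1 is drawn with a single bond to O8 and a double bond to N4, and its third partner is a furan ring, attached through a carbon next to the furan oxygen. The carbon on the other side of that furan oxygen bears a phenyl group. N4 and S9 carry no substituent and no formal charge in the reactant. The product side holds two separate molecules. One is carbon dioxide, `O=[C:3]=[O:8]`, in which C3 has two double bonds, one to the unlabelled oxygen and one to O8, and C3-O8 rises to a double bond. The other is the nitrile sulfide `[S-:9][N+:4]#[C:1]c1ccc(-c2ccccc2)o1`, an open chain of C1, N4 and S9 with the phenyl-bearing furan ring on C1. In this chain, C1-N4 is drawn as a triple bond, N4 has a formal positive charge and S9, with N4 as its one partner, has a formal negative charge. The labelled atoms that are bonded on the product side were all bonded to each other in the reactant, so the drawing has no bond between a newly joined pair.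

All energies are electronic energies in the gas phase; each reaction energy is taken between the separate, relaxed molecules of the two sides; one set of geometries, optimised at B3LYP-D3(BJ)/def2-SVP, serves both levels. This step's reaction energy is 8.7 kcal/mol at B3LYP/def2-SVP and 13.2 kcal/mol at B3LYP-D3(BJ)/def2-SVP; the shift is +4.5 kcal/mol. Over 261 counted steps of this class, the median shift is +4.8 kcal/mol, with eight of ten between +4.5 kcal/mol and +5.3 kcal/mol; among those counted, this step lies at the lower end of that span. Given a further step of the class, its reaction energy at B3LYP/def2-SVP plus 4.8 kcal/mol stands for the one at B3LYP-D3(BJ)/def2-SVP; the margin is 0.5 kcal/mol, as far as that span reaches from the median; the margin tells how well the one level can stand in for the other in this class, not how accurate either is. This step by the rule: 8.7 kcal/mol plus 4.8 kcal/mol comes to 13.5 kcal/mol; the value computed at B3LYP-D3(BJ)/def2-SVP is 13.2 kcal/mol, a gap of 0.3 kcal/mol, inside the margin.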